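I begin with what the forecaster saw: `N#Cc1ccc(/[N:9]=[CH:7]/[O:2][c:4]2ccccc2)cc1>>N#Cc1ccc([N:9]([CH:7]=[O:2])[c:4]2ccccc2)cc1`.

The step drawn here, read from left to right, is a Chapman rearrangement.

I read the left side first. N9 is double-bonded to C7. C7 carries one hydrogen and O2. O2 is joined to C4 of a plain phenyl ring. N9 also carries a benzene ring with a cyano group para to it. On the right side, N9 holds C4, C7 and that cyano-bearing ring. So C4-N9 forms and C4-O2 breaks. C7-O2 rises to a double bond. C7-N9 drops to a single bond.

Now I follow the forecaster's reasoning. The forecaster pictured N9 attacking the ipso carbon C4. The forecaster thought the attack must pass through a tight ring of N9, C7, O2 and C4. It reasoned that C4 would turn tetrahedral for a moment. It also reasoned that the attacked ring would take on negative charge. The forecaster argued that the tight ring and the disrupted phenyl ring would push the barrier up. The plain migrating phenyl ring should give the attack no help. The para cyano group should weaken N9 as a nucleophile. That should add somewhat to the barrier. The forecaster guessed one value for the barrier from all this.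

Then came the geometry. The forecaster reasoned that the two partial bonds at C4 would be of comparable length. It assumed that making and breaking would be concerted within the small ring. It thought C4 would sit roughly midway between N9 and O2. It expected C4-O2 to be stretched but unbroken. The forecaster guessed a value for each of the two lengths.

One question remained, the position of the transition state. The forecaster argued that the product amide would be considerably more stable than the starting material. It reasoned that the new carbonyl would pull strongly and that the transition state need not be very late. The forecaster concluded from the intermediate distances that the transition state would be central.

That is the whole forecast. I turn to the calculation. The level is B3LYP-D3(BJ)/def2-TZVP//B3LYP-D3(BJ)/def2-SVP in the gas phase and the energies are given in electronic energy, unless something else is named; a barrier is counted from the reactant at its lowest located minimum.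

How high is the climb? The calculation gives a barrier of 43.9 kcal/mol in electronic energy above the reactant at its lowest located minimum at B3LYP-D3(BJ)/def2-TZVP//B3LYP-D3(BJ)/def2-SVP in the gas phase. The blind forecast of 40.0 kcal/mol for the barrier in electronic energy above the reactant at its lowest located minimum at B3LYP-D3(BJ)/def2-TZVP//B3LYP-D3(BJ)/def2-SVP in the gas phase was 3.9 kcal/mol too low.

Next I compare the two ends of the step. They are separated by a reaction energy in electronic energy between the separate, relaxed molecules of the two sides at B3LYP-D3(BJ)/def2-TZVP//B3LYP-D3(BJ)/def2-SVP in the gas phase that comes to -16.3 kcal/mol.

I go to the saddle point now. The optimised structure has a single imaginary frequency of 605i cm-1. What moves in that mode? C4-N9 makes up 37% of the stretching of the two forming and breaking bonds in the imaginary mode, and C4-O2 makes up 63% of the stretching of the two forming and breaking bonds in the imaginary mode.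

I take the forming bond. The path ends with C4-N9 measuring 1.43 Å at the product end of the path. The saddle point has C4-N9 measuring 1.93 Å at the transition state. The forecast of 2.05 Å for C4-N9 was 0.12 Å too long, which counts as a hit.

I take the breaking bond. The path starts with C4-O2 measuring 1.39 Å at the reactant end of the path. The saddle point has C4-O2 measuring 1.82 Å at the transition state. The forecast of 1.95 Å for C4-O2 was 0.13 Å too long, which counts as a hit.

Now I ask how the electrons are shared out, and how far each bond has come. Charges are IAO charges and bond orders are Wiberg bond orders in the IAO basis, at B3LYP-D3(BJ)/def2-SVP.

I start with the three atoms at the reacting centre. The path starts with 0.19 e on C4 at the reactant end of the path, -0.29 e on O2 and -0.31 e on N9. The saddle point has 0.22 e on C4 at the transition state, -0.37 e on O2 and -0.24 e on N9.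

I move on to the bonds at C4. The saddle point has a bond order of 0.45 for C4-N9 and a bond order of 0.49 for C4-O2. The bonds at C7 stand beside them with a bond order of 1.39 for O2-C7 and a bond order of 1.50 for C7-N9.

I put these on a common scale. C4-N9 stands at 45% of its change in bond order. C4-O2 stands at 49% of its change in bond order. On average the two forming and breaking bonds stand at 47% of their change in bond order. The calculation also assigns a synchronicity of 0.95 at the transition state.

The blind forecast that the transition state would be central holds: the saddle point is central.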